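At the transition state between the substrate and the cyclopentadiene, which of the two new carbon-carbon bonds is the shorter? The reaction as drawn is `ClC/[CH:9]=[CH:1]/C(=O)OC.[CH:4]1=[CH:7]C[CH:3]=[CH:5]1.c1c(C(F)(F)F)cc(cc1NC(=S)Nc1cc(cc(c1)C(F)(F)F)C(F)(F)F)C(F)(F)F>>C1[C@@H:7]2[C@H:9](CCl)[C@H:1]([C@H:3]1[CH:5]=[CH:4]2)C(OC)=O.c1c(C(F)(F)F)cc(NC(=S)Nc2cc(C(F)(F)F)cc(C(F)(F)F)c2)cc1C(F)(F)F`. As drawn, the step is a Diels-Alder reaction of an unsaturated carbonyl compound with a thiourea beside it.

The labels show what has to change. In the substrate, C1 and C9 are joined by the double bond; C1 carries the methyl ester group and C9 the chloromethyl group. In the cyclopentadiene, C7-C4 and C5-C3 are the double bonds, C4-C5 is the single bond between them, and a methylene group links C7 and C3. Two bonds form, C9-C7 and C1-C3. C1-C9, C7-C4 and C5-C3 each drop to a single bond, and C4-C5 rises to a double bond. The diaryl thiourea, with its four trifluoromethyl groups, is drawn unchanged on both sides. The origin of the energies and coordinates is the neural network potential OrbMol v2. The potential mimics ωB97M-V with def2-TZVPD. Geometries and energies both include a correction from a small network taught on like steps at the potential's target DFT level.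

The two ends of the alkene bear different groups. Are the two new bonds equally long at the saddle point, and what bond order does each carry there? C9-C7 at the saddle point, 2.04 Å, is shorter than C1-C3, 2.43 Å. For scale, the optimised structures have a C9-C7 length of 1.56 Å at the product end and C1-C3 measuring 1.56 Å at the product end of the path.

The Wiberg bond orders were computed with GFN2-xTB. The two new bonds show a C9-C7 bond order of 0.44 in the transition state and a C1-C3 bond order of 0.22. What of the bonds drawn double in the reactants, and of C4-C5? The alkene bond has a C1-C9 bond order of 1.41 at the saddle point. Within the diene unit, the computed values are a C7-C4 bond order of 1.39, a C4-C5 bond order of 1.40 and a C5-C3 bond order of 1.50.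

How high is the barrier, and where does the step finish in energy? The zero is the starting minimum, with gas-phase electronic energy; at the start of the path the molecules lie together as a single complex. The computation returns a barrier of 19.5 kcal/mol. The step as a whole comes out with a -22.3 kcal/mol reaction energy between the minima at either end, the products staying together as one complex. Only one starting conformer and arrangement of the partners was followed. The drawing leaves out a hydrogen bond from a hydrogen on nitrogen of the diaryl thiourea to a carbonyl oxygen, present at all three points. The carbonyl group on the alkene lies under the diene (endo), and the other approach is not told here.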